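`O=c1o[c:2](C(F)(F)F)[cH:7][cH:6][cH:9]1.C[C:8]#[CH:1]>>C[C:8]1=[CH:1][C@:2]2(C(F)(F)F)OC(=O)[C@H:9]1[CH:6]=[CH:7]2`

`O=c1o[c:2](-c2ccccc2)[cH:7][cH:6][cH:9]1.C[C:8]#[CH:1]>>C[C:8]1=[CH:1][C@:2]2(c3ccccc3)OC(=O)[C@H:9]1[CH:6]=[CH:7]2`

The two reactions drawn here belong to one class: read from left to right, each is a Diels-Alder reaction of a 2-pyrone with an alkyne.

Both the trifluoromethyl member and the phenyl member use the same alkyne, propyne: its end carbon C1 carries a hydrogen and its inner carbon C8 carries the methyl group. Both also use the same six-membered pyrone ring, made up of a ring oxygen, a carbonyl carbon and the four ring carbons C2, C7, C6 and C9. C2 is bonded to the ring oxygen, and C9 to the carbonyl carbon. Two bonds form in each reaction: C9-C8 and C2-C1. No bond breaks as drawn. In the ring, C7-C2 and C9-C6 each drop to a single bond, and C6-C7 rises to a double bond. The C8-C1 triple bond ends up as a double bond.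

The one group that is changed sits on C2: the trifluoromethyl member has a trifluoromethyl group there, the phenyl member a phenyl ring. C2 is itself a reacting atom, one that gains a bond. Each product is a bridged bicycle with C2 and C9 as bridgeheads. Three two-atom bridges join them: C1 and C8, C7 and C6, and the ring oxygen with the carbonyl carbon. The lactone link stays in the product, and a new six-membered all-carbon ring runs through C2, C1, C8, C9, C6 and C7.

The barriers are given at B3LYP-D3(BJ)/def2-SVP, in the gas phase, all of them; a barrier means, for both members, the height above the separated molecules; gaps of 1.0 kcal/mol or less are left uncalled; both kinds of energy rest on the geometries computed at B3LYP-D3(BJ)/def2-SVP, and the harmonic frequencies are computed there too; a free energy here means 298.15 K and an ideal gas at 1 atm for every molecule; at the saddle point the two molecules move as one: of two molecules' translation and rotation only one molecule's is left, and the free energy counts that loss where the electronic energy does not. The trifluoromethyl member comes to a barrier of 18.1 kcal/mol in electronic energy, the phenyl member to one of 20.9 kcal/mol; between the two lies a gap of 2.8 kcal/mol, the trifluoromethyl member being the lower. In free energy, the trifluoromethyl member has a barrier of 31.1 kcal/mol and the phenyl member one of 34.5 kcal/mol; the trifluoromethyl member's is the lower by 3.4 kcal/mol. The trifluoromethyl member's barrier moves by +13.0 kcal/mol from electronic energy to free energy, the phenyl member's by +13.6 kcal/mol; taken as the phenyl member's barrier less the trifluoromethyl member's, the gap is +2.8 kcal/mol in electronic energy and +3.4 kcal/mol in free energy, a move of 0.6 kcal/mol. With 533 pairs of 315 reactions of this class counted, a barrier's move has a median size of 13.3 kcal/mol, a gap's move one of 0.6 kcal/mol, and eight of ten gaps move by no more than 1.9 kcal/mol; among the 344 pairs with a called gap in electronic energy the order is the same in free energy for 265, the other way round for 4 and too close to call for 75; the count takes in this pair too. With a further pair of the class in view, the gap in electronic energy stands for the gap in free energy, give or take 1.9 kcal/mol in eight cases of ten; the barriers themselves move at least twice as far: 13.3 kcal/mol in the median against 0.6 kcal/mol; none of these numbers says how accurate the harmonic treatment is. For this pair the gap's move is 0.6 kcal/mol: within the 1.9 kcal/mol that covers eight cases of ten; the pair's order holds: the trifluoromethyl member has the lower barrier in electronic energy and in free energy.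

How often such an estimate holds was counted on some computed cases of the class; for further cases it may hold less often.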